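`CC(C)C[C:6]#[N+:3][S-:8].CS[CH:5]=[CH2:9]`

Which bonds have to be made and broken, and between which of the labelled atoms C5, C6, N3, S8 and C9, in `CC(C)C[C:6]#[N+:3][S-:8].CS[CH:5]=[CH2:9]>>CS[C@H:5]1[C:6](CC(C)C)=[N:3][S:8][CH2:9]1`?

As drawn, from left to right, this step is a 1,3-dipolar cycloaddition of a nitrile sulfide to an alkene.

Two bonds have to be made: C6-C5 and S8-C9. No pair of atoms bonded in the reactants comes apart. C6-N3 is a triple bond in the reactant and a double bond in the product, and C5-C9 drops to a single bond.

What does the first molecule bring? Its C6 is triple-bonded to N3, and N3 is singly bonded to S8. N3 bears the formal positive charge and S8 the formal negative charge. C6 carries an isobutyl group, attached through its methylene carbon.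

What does the second molecule bring? It is methyl vinyl sulfide. C5 of its carbon-carbon double bond bears the methylthio group and one hydrogen, and C9 is the methylene end.

What does the product look like? It is a neutral five-membered ring, with no formal charge on any atom, in the sequence C5, C6, N3, S8, C9. C5 is a stereocentre, drawn as one configuration.

The zero of every barrier is the separated molecules; every barrier here is an electronic energy at B3LYP-D3(BJ)/def2-SVP; a solvent model enters by single points alone, on the geometries optimised in the gas phase. For this step a barrier of 4.8 kcal/mol in the gas phase stands beside one of 7.0 kcal/mol in a conductor-like polarizable continuum model of toluene: the change of medium shifts the barrier by +2.2 kcal/mol. Among the steps counted for the class, 570 in all, eight of ten shifts lie from +0.9 kcal/mol to +2.3 kcal/mol, around a median of +1.4 kcal/mol; this step is one of the counted; it lies within that span. Should a further step of the class come up, its barrier in the gas phase plus 1.4 kcal/mol stands for the one in the conductor-like model of toluene, plus or minus 0.9 kcal/mol, the span's greatest distance from the median; the margin tells how well the one medium's barrier can stand in for the other's, nothing on the continuum model's accuracy; at 0.9 kcal/mol the margin is over half of the median's 1.4 kcal/mol: the rule says which way the barrier shifts rather than how far. Carried out on this step, the rule gives 4.8 kcal/mol plus 1.4 kcal/mol, that is 6.2 kcal/mol; in the conductor-like model of toluene the calculation finds 7.0 kcal/mol; the gap, 0.8 kcal/mol, lies inside the margin; without the 1.4 kcal/mol of the rule the gap is 2.2 kcal/mol.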